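Look at `NC[C:4]1([CH2:2][NH2:9])O[C:7]1=O` with me and read what sits where. C4 is a ring carbon of a three-membered ring, the other two members being an oxygen and the carbonyl carbon C7. C4 also carries two aminomethyl arms. One of them is the methylene C2 with the amine nitrogen N9 on it; the other arm takes no part in the step. C7 bears its carbonyl oxygen and is bonded to the ring oxygen and to C4.

Now look at the product, `NC[C:4](O[C:7](=O)[NH2:9])=[CH2:2]`. What has happened? N9 now sits on C7, so the bond C7-N9 forms. The bond C7-C4 breaks, which opens the small ring, while the ring oxygen stays bonded to both C4 and C7. The bond N9-C2 breaks, and C4-C2 rises to a double bond, leaving C2 as a terminal methylene end. You see that the amino group has travelled from C2 to C7.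

Which atoms take part at the saddle point? C2, C4, C7 and N9, and there the reacting atoms form a ring of four atoms.

The saddle point and the minima on both sides of it were optimised once, and every other level is a single point on those structures. How high is the climb, and how does its value differ from one level to the other? Before any energy you need the convention: the level is B3LYP-D3(BJ)/def2-SVP in the gas phase and the energies are given in electronic energy, unless something else is named; a barrier is counted from the minimum at the reactant end of the path.

Take the barriers one level after another. As computed, keeping the structures of the saddle point and of the minima on both sides as B3LYP-D3(BJ)/def2-SVP gave them, the barrier in electronic energy above the minimum at the reactant end of the path in the gas phase is 52.4 kcal/mol at B3LYP-D3(BJ)/def2-SVP, 52.7 kcal/mol at B3LYP/def2-SVP and 56.4 kcal/mol at ωB97M-V/def2-TZVP.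

And the energy of the step as a whole? At the geometry's own level you find a -31.7 kcal/mol reaction energy in electronic energy between the minima at the two ends of the path at B3LYP-D3(BJ)/def2-SVP in the gas phase. With the dispersion term left off, the result is a -31.7 kcal/mol reaction energy in electronic energy between the minima at the two ends of the path at B3LYP/def2-SVP//B3LYP-D3(BJ)/def2-SVP in the gas phase. The third level yields a -28.5 kcal/mol reaction energy in electronic energy between the minima at the two ends of the path at ωB97M-V/def2-TZVP//B3LYP-D3(BJ)/def2-SVP in the gas phase.

Now the shifts against the geometry's own level, in the same order. What does the dispersion term do here? The answer is that at B3LYP-D3(BJ)/def2-SVP, in electronic energy, the D3(BJ) dispersion term moves the barrier, counted from the minimum at the reactant end of the path, by 0.3 kcal/mol, which counts as about the same. As for the third level, in electronic energy in the gas phase, the change from B3LYP-D3(BJ)/def2-SVP to ωB97M-V/def2-TZVP//B3LYP-D3(BJ)/def2-SVP raises the barrier, counted from the minimum at the reactant end of the path, by 4.0 kcal/mol.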